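The bonds to make and break carry the labels of the reaction `C[C:6](=O)[CH:5](O)[CH:8](N)[OH:9]>>N/[CH:8]=[CH:5]/O.C[C:6](=O)[OH:9]`: C6-O9 forms, C5-C6 breaks and C8-O9 breaks. The class of this step gathers steps that start from one molecule, drawn from two public data sets and recomputed alike, in each of which, as here, a carbon-oxygen bond forms, a carbon-carbon bond breaks, a carbon-oxygen bond breaks and a carbon-carbon single bond becomes a double bond. The class takes in which changing bonds share an atom and leaves out all else in a structure; in size the members go up to 10 non-hydrogen atoms.

What is the starting molecule? It is a single open chain of four carbons. C6 is a ketone carbon: it carries the carbonyl oxygen and a methyl group and is bonded to C5. C5 bears a hydroxyl group and one hydrogen and is bonded to C8. C8 bears an amino group, one hydrogen and O9, the oxygen of a second hydroxyl group.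

Where does O9 end up? It stays with its hydrogen and moves from C8 to C6.

What is new in the products? One molecule has become two. One is acetic acid, whose C6 now bears O9 as a hydroxyl group beside the carbonyl oxygen and the methyl group. The other is an alkene: C5-C8 rises to a double bond, with the hydroxyl group and a hydrogen on C5 and the amino group and a hydrogen on C8.

What shape do the reacting atoms take on the path? At the saddle point C5, C6, O9 and C8 form a ring of four atoms.

The geometries come from B3LYP-D3(BJ)/def2-SVP; the barriers, electronic energies in the gas phase, count from the minimum at the reactant end of the path. From B3LYP/def2-SVP to B3LYP-D3(BJ)/def2-SVP this step's barrier goes from 39.2 kcal/mol to 39.1 kcal/mol: by -0.1 kcal/mol. Over 343 steps of the class, computed alike, that change has a median of -0.1 kcal/mol; its middle eight tenths run from -0.8 kcal/mol to +0.4 kcal/mol: this step lies inside that span. The class's median move is small, -0.1 kcal/mol, so it is the allowance that counts; for a next step computed alike expect the barrier at B3LYP-D3(BJ)/def2-SVP within 0.7 kcal/mol of its barrier at B3LYP/def2-SVP plus the class's median: of the steps counted, eight of ten or more bear that out. Left as it stands, this step's 39.2 kcal/mol at B3LYP/def2-SVP lies 0.1 kcal/mol from its barrier at B3LYP-D3(BJ)/def2-SVP; once the median is added the distance is 0.0 kcal/mol (the sum: 39.1 kcal/mol): within the allowance. The 343 steps counted include this step.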